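Read as drawn, `CCC(=O)c1cccc([C:1]#[N+:4][S-:3])c1.Br[C:6]#[CH:2]>>CCC(=O)c1cccc(-[c:1]2[n:4][s:3][cH:2][c:6]2Br)c1` puts a benzene ring on C1, with a propanoyl group meta to that attachment. C1 is triply bonded to N4, which carries the positive formal charge, and S3 ends the chain with the negative one. In the other reactant, C6 bears a bromine and C2 bears a hydrogen, and these two carbons share a triple bond. Two bonds form, C1-C6 and S3-C2. The product holds a five-membered ring.

As drawn, from left to right, this step is a 1,3-dipolar cycloaddition of a nitrile sulfide to an alkyne.

From the structures alone, one would expect both new bonds to form in one transition state. The forecaster reasoned that the dipole would have little stabilization of its own. It mistakenly expected the dipole to be already distorted toward the bent geometry of the transition state, though a nitrile sulfide is linear at rest. The very polarizable sulfur end should ease the step as well. The forecaster judged that the aryl group would act mostly as a spectator. It reasoned that bromine would lower the alkyne orbitals a little and so aid the interaction with the dipole's occupied orbital. For the far end of the step, the forecaster reasoned that two pi bonds would become two sigma bonds, that an aromatic ring would be created and that the unstable dipole would be consumed. It expected all three to release energy.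

How high is the climb? Energies are given in electronic energy at ωB97M-V/def2-TZVP//B3LYP-D3(BJ)/def2-SVP in the gas phase, unless something else is named, and a barrier is counted from the separated molecules. The calculation finds a barrier in electronic energy above the separated molecules at ωB97M-V/def2-TZVP//B3LYP-D3(BJ)/def2-SVP in the gas phase that comes to 12.5 kcal/mol. The blind forecast of 11.0 kcal/mol for the barrier in electronic energy above the separated molecules at ωB97M-V/def2-TZVP//B3LYP-D3(BJ)/def2-SVP in the gas phase came out 1.5 kcal/mol too low, which counts as a hit.

A second starting point gives a barrier in electronic energy above the complex of the two partners at ωB97M-V/def2-TZVP//B3LYP-D3(BJ)/def2-SVP in the gas phase that comes to 17.3 kcal/mol. Counted from the complex of the two partners the barrier in electronic energy at B3LYP-D3(BJ)/def2-SVP in the gas phase is 6.4 kcal/mol higher than counted from the separated molecules. One caution: in a basis of this size each partner borrows the other's basis functions once the two are close, which lowers the complex and the transition state by a few kcal/mol against the separated molecules (basis-set superposition).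

The method applied to the fixed structures is the next thing to vary. On the geometries optimised at B3LYP-D3(BJ)/def2-SVP, the saddle point's and those of the minima on both sides, the barrier in electronic energy above the separated molecules in the gas phase comes to 9.1 kcal/mol at B3LYP-D3(BJ)/def2-SVP, 17.6 kcal/mol at B3LYP/6-31G(d), 9.2 kcal/mol at PBE0-D3(BJ)/def2-SVP and 12.5 kcal/mol at ωB97M-V/def2-TZVP. The first shift to note is that going from B3LYP-D3(BJ)/def2-SVP to B3LYP/6-31G(d)//B3LYP-D3(BJ)/def2-SVP, in electronic energy in the gas phase, raises the barrier, counted from the separated molecules, by 8.6 kcal/mol. The second is that going from B3LYP-D3(BJ)/def2-SVP to PBE0-D3(BJ)/def2-SVP//B3LYP-D3(BJ)/def2-SVP, in electronic energy in the gas phase, moves the barrier, counted from the separated molecules, by 0.1 kcal/mol, which counts as about the same.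

Continuum solvent comes in last. Going from the gas phase to a conductor-like polarizable continuum model of acetonitrile at B3LYP-D3(BJ)/def2-SVP, in electronic energy, raises the barrier, counted from the separated molecules, by 2.0 kcal/mol. Next, going from the gas phase to the SMD (solvation model based on density) continuum model of acetonitrile at B3LYP-D3(BJ)/def2-SVP, in electronic energy, raises the barrier, counted from the separated molecules, by 2.0 kcal/mol. Finally, going from the gas phase to the SMD (solvation model based on density) continuum model of toluene at B3LYP-D3(BJ)/def2-SVP, in electronic energy, raises the barrier, counted from the separated molecules, by 1.7 kcal/mol.

The step ends with a reaction energy of -91.2 kcal/mol in electronic energy between the separate, relaxed molecules of the two sides at ωB97M-V/def2-TZVP//B3LYP-D3(BJ)/def2-SVP in the gas phase. The blind forecast of -80.0 kcal/mol for the reaction energy in electronic energy between the separate, relaxed molecules of the two sides at ωB97M-V/def2-TZVP//B3LYP-D3(BJ)/def2-SVP in the gas phase came out 11.2 kcal/mol too high. The path closes with a reaction energy of -84.8 kcal/mol in electronic energy between the minima at the two ends of the path at ωB97M-V/def2-TZVP//B3LYP-D3(BJ)/def2-SVP in the gas phase. The calculation also has a reaction energy of -76.0 kcal/mol in electronic energy between the minima at the two ends of the path at B3LYP-D3(BJ)/def2-SVP in the gas phase.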